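Take the reaction on the board: `[H]/[N:2]=[C:1](\C)CC.[H]/N=[C:9](/C)[NH2:3]>>[H]/N=[C:9](/C)[NH:2][C:1](C)(CC)[NH2:3]`. The forecaster thought at once of a four-centre exchange: N3 would pass from C9 to C1 while N2 would bind to C9. Partner A is `[H]/[N:2]=[C:1](\C)CC`, which bears C1 and N2, and partner B is `[H]/N=[C:9](/C)[NH2:3]`, which bears N3 and C9.

Read the drawing with me before going on. In partner A, C1 carries a methyl group and an ethyl group and is double-bonded to N2. In partner B, C9 carries a methyl group, the amino nitrogen N3 and a second nitrogen that stays on C9. In the product, C1 bears both N2 and N3, and N2 is joined to C9. So C1-N3 and C9-N2 form, C9-N3 breaks, and C1-N2 drops to a single bond. You can see that C1, N2, C9 and N3 make up the ring of four atoms at the transition state.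

How hard should that be? The forecaster judged such exchanges to be electronically awkward. It reasoned that the new bonds would have to form through a small cyclic arrangement with poor orbital overlap. It expected the two nitrogens on C9 to make a partly tetrahedral shape tolerable, and that should lower the cost somewhat. It assumed that the methyl and ethyl groups on C1 would offer mild electron donation and not much else. The forecaster expected a barrier typical of a forbidden four-centre exchange, moderated by the two nitrogens on C9.

Where should the saddle point lie? The forecaster reasoned that trading a carbon-nitrogen double bond for two single bonds would leave the reaction roughly level in energy, and it concluded that the transition state should stand near the middle of the path.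

And the lengths? The forecaster pictured C9 as near-tetrahedral, with the arriving and departing nitrogens at similar, moderately stretched distances. It argued that C1 would have to rehybridise from planar to tetrahedral, so C1-N3 should be less advanced and somewhat longer than C9-N2.

Now open the calculation. The saddle point it locates has a single imaginary frequency of 430i cm-1. How is the motion shared? C9-N2 makes up 48% of the stretching of the three forming and breaking bonds in the imaginary mode, C1-N3 makes up 35% of the stretching of the three forming and breaking bonds in the imaginary mode, and C9-N3 makes up 17% of the stretching of the three forming and breaking bonds in the imaginary mode.

Go bond by bond. For the bond from N3 to C1, the path ends with C1-N3 measuring 1.47 Å at the product end of the path and passes through C1-N3 measuring 1.63 Å at the transition state. The forecast of 1.80 Å for C1-N3 is 0.17 Å longer than the calculated value.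

What of the second new bond? Its end point is C9-N2 measuring 1.39 Å at the product end of the path, and the saddle point holds it with C9-N2 measuring 2.04 Å at the transition state. The forecast of 1.65 Å for C9-N2 is 0.39 Å shorter than the calculated value.

The breaking bond starts from C9-N3 measuring 1.39 Å at the reactant end of the path and stands with C9-N3 measuring 1.60 Å at the transition state. The path has a single stage, and along the path C9-N2 and C9-N3 change together.

Next you want the electrons. The charges are IAO charges and the bond orders are of Wiberg's kind, in the IAO basis, at B3LYP-D3(BJ)/def2-SVP. What do the two nitrogens carry? N2 goes from a charge of -0.45 e on N2 at the reactant end of the path to a charge of -0.65 e on N2 at the transition state. N3 goes from a charge of -0.51 e on N3 at the reactant end of the path to a charge of -0.32 e on N3 at the transition state.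

How far have the bonds come? The saddle point has C1-N3 with a bond order of 0.73, C9-N2 with a bond order of 0.37 and C9-N3 with a bond order of 0.76. Beside them stands C1-N2 with a bond order of 1.16. Counted as progress, C1-N3 has covered 74% of the way to its product bond order; C9-N2 has covered 32% of the way to its product bond order; C9-N3 has covered 34% of the way to its product bond order. At the transition state, C9-N2 is less advanced than C1-N3, and C1-N3 is further along than C9-N3 at the transition state. The forecast that C1-N3 would be less advanced and longer than C9-N2 does not hold. The three forming and breaking bonds have made 46% of their change in bond order on average at the transition state.

Now the position of the saddle point. The blind forecast that the transition state would be central holds: the saddle point is central.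

That leaves the climb. Unless something else is named, an energy here is an electronic energy at ωB97M-V/def2-TZVP on geometries from B3LYP-D3(BJ)/def2-SVP in the gas phase, and a barrier is counted from the complex of the two partners. Look at the frontier orbitals of the partners for a moment: the gap from the HOMO of partner A to the LUMO of partner B at B3LYP-D3(BJ)/def2-SVP, 7.8 eV, is larger than the gap from the HOMO of partner B to the LUMO of partner A at B3LYP-D3(BJ)/def2-SVP, 6.6 eV. How high is the barrier, then? In the calculation, with the saddle point and the minima on both sides kept as optimised at B3LYP-D3(BJ)/def2-SVP, the barrier in electronic energy above the complex of the two partners in the gas phase comes to 58.5 kcal/mol at B3LYP-D3(BJ)/def2-SVP, 59.4 kcal/mol at M06-2X/def2-TZVP and 59.2 kcal/mol at ωB97M-V/def2-TZVP. The blind forecast of 37.0 kcal/mol for the barrier in electronic energy above the complex of the two partners at ωB97M-V/def2-TZVP//B3LYP-D3(BJ)/def2-SVP in the gas phase lies 22.2 kcal/mol under the calculated value.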